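Here is the reaction as drawn: `c1(-c2ccc(F)cc2)cc(-[c:5]2[c:10]([O:11][CH2:9][CH:4]=[CH2:3])[cH:7][cH:8][c:6](F)c2)n[nH]1>>c1(ccc(cc1)F)-c1cc(n[nH]1)[C:5]1=C[C:6](=[CH:8][C@@H:7]([CH2:3][CH:4]=[CH2:9])[C:10]1=[O:11])F`. On the aryl ring, C10 carries the oxygen O11, and O11 carries the allyl chain C9, C4, C3. On one side of C10 stands C5, which bears the pyrazole with its fluorophenyl group. On the other side stands C7, which carries a hydrogen. C7 is bonded to C8, and C8 is bonded to C6, which carries a fluorine.

In kind, the step is a Claisen rearrangement of an allyl aryl ether.

As a chemist I look for what has to change. One bond forms, C3-C7, and one breaks, C9-O11. C4-C9 becomes a double bond, C3-C4 becomes a single bond, and O11-C10 rises to a double bond. In the product, C7 carries the allyl chain through C3, and C10 is a carbonyl carbon.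

The forecaster reasoned that the main cost would be the ring giving up its aromatic character. It expected the fluorine on C6 to have a small effect. It thought a contact between the pyrazole and O11 could take a little off the barrier. The forecaster pictured a transition state with both partial bonds long. It expected C3-C7 to be the longer of the two, since it thought carbon-carbon bonding would be less advanced than carbon-oxygen cleavage.

Now the geometry. The saddle point shows lengths of 2.14 Å for C3-C7 and 2.05 Å for C9-O11 in the transition structure. Beside these stand a C9-O11 distance of 1.44 Å at the reactant end and a C3-C7 distance of 1.56 Å at the product end. For the forming bond, the blind guess of 2.30 Å for C3-C7 in the transition state came out 0.16 Å too long. The guess of 2.14 Å for C9-O11 proved 0.09 Å too long.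

How much bonding do those distances carry? GFN2-xTB gave the Wiberg bond orders. The two partial bonds come out with a C3-C7 bond order of 0.36 in the transition structure and a C9-O11 bond order of 0.33. In the allyl chain and at the oxygen, the computation finds a C4-C9 bond order of 1.48, a C3-C4 bond order of 1.45 and an O11-C10 bond order of 1.43. Around the ring it has a C8-C6 bond order of 1.53 and a C7-C8 bond order of 1.25.

That leaves the energy, which is what a chemist planning this step wants to know.

The scale is gas-phase electronic energy, from the reactant-side minimum, except where stated.

The energies and geometries rest on a neural network potential named OrbMol v2.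

The climb comes out as a barrier of 36.5 kcal/mol. The blind forecast of 35.0 kcal/mol for the barrier lay 1.5 kcal/mol too low. For the balance of the whole step, the computation yields a reaction energy of 8.3 kcal/mol from one end of the path to the other. The path was followed from one initial conformer. The potential was built to copy ωB97M-V in def2-TZVPD. The energy of the saddle point was lowered by three tenths of a kcal/mol, a shift fitted to DFT on like steps.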